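Two structures lie in front of me, and I write them down as drawn: `[c:2]1(c(CC=C)cc2c(c1C)CCO2)[O-:8].c1c(ccc(F)c1)[CH2:1][Br:4]>>C1Cc2c(O1)cc(CC=C)[c:2](c2C)[O:8][CH2:1]c1ccc(cc1)F.[Br-:4]`.

The forecaster reasoned that O8 would attack C1 from the side opposite the bromine. It expected bromide to leave in one concerted step. I stay with its thinking for a while, one step at a time. The forecaster judged the aryloxide to be a delocalised and fairly soft anion. It thought this anion much less reactive than an alkoxide. It expected the ring oxygen and the alkyl groups to raise the nucleophilicity slightly. The forecaster assumed that the methyl and allyl groups on either side of C2 would cost a penalty. It argued that a primary carbon should keep that penalty small.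

Next the forecaster thought about C1. The neighbouring aryl ring should conjugate with a nearly planar carbon at the saddle point and should lower the barrier. Bromide should be a good leaving group. The forecaster expected a clearly exothermic step, with a strong carbon-oxygen bond forming and a very stable anion leaving. That should mean an early transition state. The forecaster pictured the carbon-bromine bond stretched only moderately and the forming oxygen-carbon bond long. It reasoned that contacts between the bound partners would be partly given up at the saddle point. It guessed one figure for the barrier and one for each of the two changing bonds.

Now I turn to the drawing itself. O8 carries the negative charge and sits on the ring carbon C2. C1 is a methylene carbon between Br4 and the fluorinated ring. O8-C1 forms and C1-Br4 breaks.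

What happens here is a halide displacement at carbon by an aryloxide.

OrbMol v2 (a neural network potential) yielded the structures and energies.

One convention before any number: counting starts at the partners' complex, in gas-phase free energy (298 K, 1 atm, Grimme's treatment of low modes), unless said otherwise. I fix a second convention for the bonds: GFN2-xTB provided both the charges and the Wiberg bond orders.

I take the bromine side now. The reactant has a C1-Br4 length of 1.98 Å at the start of the path. The saddle point has C1-Br4 measuring 2.40 Å at the saddle point. The guess of 2.32 Å for C1-Br4 came out 0.08 Å too short.

Now the forming bond. The computed structure has an O8-C1 length of 2.14 Å at the saddle. The forecast of 2.04 Å for O8-C1 was 0.10 Å too short. The product has an O8-C1 distance of 1.45 Å at the product end.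

What about the angle at C1? The computation returns O8-C1-Br4 at 165° at the saddle.

How far have the bonds changed? The saddle point carries a bond order of 0.26 for O8-C1 in the transition structure and a bond order of 0.50 for C1-Br4. Beside them stands a bond order of 1.30 for C2-O8.

And the charge? The aryloxide has given up charge at the transition state, and the fluorobenzyl bromide has taken up charge at the transition state.

The height of the step is my final question. In the calculation this step has a barrier of 10.0 kcal/mol. The blind forecast of 11.0 kcal/mol for the barrier ended up 1.0 kcal/mol too high. The barrier belongs to a single initial conformer. The potential imitates ωB97M-V/def2-TZVPD.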